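The forecaster could see the two drawn molecules, the list of bonds that change, and the method to be used; no energy, no length and no bond order of the calculation was before it. The whole step reads `Clc1ccccc1[C:6]#[N+:8][O-:9].O=C[C:3](Cl)=[CH2:2]>>O=C[C@@:3]1(Cl)[C:6](c2ccccc2Cl)=[N:8][O:9][CH2:2]1`. In the naming used from here on, partner A is `[O-:9][N+:8]#[C:6]c1ccccc1Cl`, which bears C6, N8 and O9, and partner B is `[CH2:2]=[C:3](Cl)C=O`, which bears C2 and C3. On the drawn structures, C6 carries the ring with the chlorine atom next to the point of attachment and is joined to N8, which bears a formal positive charge, and N8 is joined to O9, which bears a formal negative charge. In the other molecule C2 is a methylene end, and C3 carries a chlorine atom and the formyl group. C6-C3 forms and O9-C2 forms, so a ring of five atoms closes in the product `O=C[C@]1(Cl)CON=C1c1ccccc1Cl`. In the path considered, the formyl group is s-trans to the reacting C2-C3 double bond.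

The forecaster reasoned that the formyl group would bring down the empty orbital of the alkene. It thought that the chlorine atom on C3 would add an inductive pull and some size at the carbon that has to meet C6. The forecaster judged that the twisted aryl group with its neighbouring chlorine atom should push the barrier up somewhat. From the usual run of such ring closures it expected a barrier of middling height. The forecaster argued that the bond from O9 to the open methylene end should be the shorter of the two new bonds, and that the bond to the substituted carbon C3 should be the longer one. It expected both distances to stay well above their values in the product, and it concluded that the transition state would lie early on the path.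

The geometry comes before the energies. The optimised saddle point, where the reacting atoms make up a ring of five, has C6-C3 measuring 2.26 Å at the transition state. On this carbon-carbon distance, the forecast of 2.35 Å for C6-C3 came out 0.09 Å too long, which counts as a hit. The second contact appears as O9-C2 measuring 2.03 Å. The forecast of 2.25 Å for O9-C2 came out 0.22 Å too long. For reference, the closed ring shows C6-C3 measuring 1.53 Å at the product end of the path and O9-C2 measuring 1.44 Å.

How far has the bonding come at this geometry? A convention is needed here: the charges are IAO charges and the bond orders are of Wiberg's kind, in the IAO basis, at B3LYP-D3(BJ)/def2-SVP. By that measure C6-C3 stands at 27% of its change in bond order at the transition state, and O9-C2 stands at 38% of its change in bond order. Across the pair, on average the two forming bonds stand at 33% of their change in bond order. As to the place of the saddle point on the path, the blind forecast that the transition state would be early holds: the transition state is early. In the calculation along the path the bonds change in one stage.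

What remains is the height of the saddle point. For the energies, the level is B3LYP-D3(BJ)/def2-TZVP//B3LYP-D3(BJ)/def2-SVP in the gas phase and the energies are given in electronic energy, unless something else is named; a barrier is counted from the separated molecules. The cost can be split between the two molecules: the 22.5 kcal/mol of electronic energy to distort partner A, the 6.9 kcal/mol of electronic energy to distort partner B and the electronic interaction energy of -23.3 kcal/mol between them add up to the barrier of 6.1 kcal/mol in electronic energy above the separated molecules at B3LYP-D3(BJ)/def2-SVP in the gas phase. The ring closure ends with a reaction energy of -29.5 kcal/mol in electronic energy between the separate, relaxed molecules of the two sides at B3LYP-D3(BJ)/def2-TZVP//B3LYP-D3(BJ)/def2-SVP in the gas phase. With the bigger basis set the computed result is a barrier in electronic energy above the separated molecules at B3LYP-D3(BJ)/def2-TZVP//B3LYP-D3(BJ)/def2-SVP in the gas phase that comes to 8.8 kcal/mol. Regarding that height, the blind forecast of 13.5 kcal/mol for the barrier in electronic energy above the separated molecules at B3LYP-D3(BJ)/def2-TZVP//B3LYP-D3(BJ)/def2-SVP in the gas phase came out 4.7 kcal/mol too high. For steps of this kind the more reliable ωB97M-V/def2-TZVP puts the reaction energy about 12 kcal/mol lower than B3LYP-D3(BJ)/def2-TZVP does, which would make it about -42 kcal/mol for this step.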